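Note to self: the bonds to make and break, by atom label, are all in this drawing: `[H]/N=[CH:8]\[O:1]CO.[CH2:7]=[CH2:4]>>[H]/N=[CH:8]\[CH2:7][CH2:4][O:1]CO`. A class here gathers steps in which the same bonds change; in this step a carbon-carbon bond forms, a carbon-oxygen bond forms, a carbon-oxygen bond breaks and a carbon-carbon double bond becomes a single bond; its fellow members are steps that start from two molecules, from a public data set, recomputed here. For the class it counts which bonds change and which of them share an atom, nothing else in the molecules; no member has more than 10 non-hydrogen atoms.

By label, then: C7-C8 forms, C4-O1 forms, C8-O1 breaks, and C4-C7 drops to a single bond. These four bonds run round C8, O1, C4 and C7, and at the saddle point these reacting atoms form a ring of four atoms. One partner is an open chain. C8 carries one hydrogen, a double bond to a nitrogen with a hydrogen of its own, and a single bond to O1. O1 is an ether-type oxygen whose other neighbour is a methylene carbon, and that methylene carbon ends in a hydroxyl group. The other partner is ethylene: C4 and C7 are its two methylene ends, joined by a double bond, with hydrogens as their sole substituents. The product is one open chain with two new bonds. C8 now bears its nitrogen, its hydrogen and C7; O1 now bears C4 and the methylene carbon with the hydroxyl group; C4 and C7 are methylene links between C8 and O1.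

Counted from the separated molecules: electronic energies, gas phase, geometries from B3LYP-D3(BJ)/def2-SVP throughout. From B3LYP/def2-SVP to B3LYP-D3(BJ)/def2-SVP this step's barrier goes from 65.0 kcal/mol to 60.9 kcal/mol: by -4.1 kcal/mol. In its class, 179 steps computed alike, the same change comes to -6.4 kcal/mol in the median and to between -8.1 kcal/mol and -5.2 kcal/mol in eight of ten: this step lies over the upper end of that span. What carries over to a next step computed alike is the barrier at B3LYP/def2-SVP plus the class's median, with an allowance of 1.7 kcal/mol, as an estimate of the barrier at B3LYP-D3(BJ)/def2-SVP: eight of ten or more of the counted steps lay inside. Two distances for this step: 4.1 kcal/mol between its barriers at B3LYP/def2-SVP and at B3LYP-D3(BJ)/def2-SVP as they stand, 2.3 kcal/mol once the median is added (58.6 kcal/mol): the latter is outside the allowance. This step is one of the 179 steps counted.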